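Start with the bonds that have to be made, and read them straight off the reaction as drawn: `Cc1cccc([C:1]#[N+:4][S-:3])c1.C[CH:7]=[CH2:9]>>Cc1cccc([C:1]2=[N:4][S:3][CH2:9][C@H:7]2C)c1`. You need a new bond C1-C7 and a new bond S3-C9. What has to give way? Nothing is cut outright, yet C7-C9 drops to a single bond and C1-N4 drops to a double bond. As drawn, N4 carries a formal plus charge and S3 a formal minus charge, and both atoms are neutral in the product. C1 keeps its methylated benzene ring, and C7 keeps its methyl group. The product carries a five-membered ring of three carbons, one nitrogen and one sulfur.

The step drawn here, read from left to right, is a 1,3-dipolar cycloaddition of a nitrile sulfide to an alkene.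

Between the two ends of this step lies a saddle point. How high is it? And is that height one number, or several? Barriers are counted from the separated molecules; unless something else is named they are given in electronic energy, in the gas phase, at ωB97M-V/def2-TZVP//B3LYP-D3(BJ)/def2-SVP. Begin with the bare electronic energy: the calculation gives a 10.9 kcal/mol barrier in electronic energy above the separated molecules at ωB97M-V/def2-TZVP//B3LYP-D3(BJ)/def2-SVP in the gas phase.

Now go through the kinds of energy, one at a time. What does the zero-point energy do? It brings you to an 11.9 kcal/mol barrier in electronic energy with zero-point energy above the separated molecules at ωB97M-V/def2-TZVP//B3LYP-D3(BJ)/def2-SVP in the gas phase. For enthalpy you have an 11.4 kcal/mol barrier in enthalpy above the separated molecules at ωB97M-V/def2-TZVP//B3LYP-D3(BJ)/def2-SVP in the gas phase.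

And the free energy? The free energy of activation is the gap in Gibbs energy between the saddle point and the starting molecules at a given temperature and standard state, the quantity that enters a rate expression. The harmonic treatment yields a 24.3 kcal/mol barrier in free energy (harmonic, 1 atm) above the separated molecules at ωB97M-V/def2-TZVP//B3LYP-D3(BJ)/def2-SVP in the gas phase. Treat the low modes differently and you have a 24.7 kcal/mol barrier in free energy (low modes after Grimme, 1 atm) above the separated molecules at ωB97M-V/def2-TZVP//B3LYP-D3(BJ)/def2-SVP in the gas phase. Now move the standard state. The harmonic figure becomes a 22.4 kcal/mol barrier in free energy (harmonic, 1 M) above the separated molecules at ωB97M-V/def2-TZVP//B3LYP-D3(BJ)/def2-SVP in the gas phase. The low-mode figure becomes a 22.9 kcal/mol barrier in free energy (low modes after Grimme, 1 M) above the separated molecules at ωB97M-V/def2-TZVP//B3LYP-D3(BJ)/def2-SVP in the gas phase.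

Next, hold the geometries fixed and swap the electronic method. What do the five methods give? With the saddle point and the minima on both sides kept as optimised at B3LYP-D3(BJ)/def2-SVP, the barrier in electronic energy above the separated molecules in the gas phase comes to 6.5 kcal/mol at B3LYP-D3(BJ)/def2-SVP, 8.8 kcal/mol at B3LYP-D3(BJ)/def2-TZVP, 11.5 kcal/mol at ωB97X-D/6-311+G(d,p), 10.0 kcal/mol at ωB97X-D/def2-SVP and 10.9 kcal/mol at ωB97M-V/def2-TZVP.

How does each step look against the method that made the geometries? With the functional kept, going from B3LYP-D3(BJ)/def2-SVP to B3LYP-D3(BJ)/def2-TZVP//B3LYP-D3(BJ)/def2-SVP, in electronic energy in the gas phase, raises the barrier, counted from the separated molecules, by 2.3 kcal/mol. With the basis kept, going from B3LYP-D3(BJ)/def2-SVP to ωB97X-D/def2-SVP//B3LYP-D3(BJ)/def2-SVP, in electronic energy in the gas phase, raises the barrier, counted from the separated molecules, by 3.5 kcal/mol. With both changed, going from B3LYP-D3(BJ)/def2-SVP to ωB97X-D/6-311+G(d,p)//B3LYP-D3(BJ)/def2-SVP, in electronic energy in the gas phase, raises the barrier, counted from the separated molecules, by 5.0 kcal/mol.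

What about a surrounding continuum? Two solvents and two models are on offer. Going from the gas phase to a conductor-like polarizable continuum model of toluene at B3LYP-D3(BJ)/def2-SVP, in electronic energy, raises the barrier, counted from the separated molecules, by 1.3 kcal/mol. Likewise, going from the gas phase to the SMD (solvation model based on density) continuum model of toluene at B3LYP-D3(BJ)/def2-SVP, in electronic energy, raises the barrier, counted from the separated molecules, by 2.2 kcal/mol. For the other solvent, going from the gas phase to a conductor-like polarizable continuum model of acetonitrile at B3LYP-D3(BJ)/def2-SVP, in electronic energy, raises the barrier, counted from the separated molecules, by 2.4 kcal/mol. Likewise, going from the gas phase to the SMD (solvation model based on density) continuum model of acetonitrile at B3LYP-D3(BJ)/def2-SVP, in electronic energy, raises the barrier, counted from the separated molecules, by 2.7 kcal/mol.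

Where does the step lead? The step has a -36.0 kcal/mol reaction energy in electronic energy between the minima at the two ends of the path at B3LYP-D3(BJ)/def2-SVP in the gas phase. It has a -45.7 kcal/mol reaction energy in electronic energy between the minima at the two ends of the path at ωB97M-V/def2-TZVP//B3LYP-D3(BJ)/def2-SVP in the gas phase.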